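`[F:6][C:9][F:4].CC(C)(c1ccccc1F)[C:3]#[CH:8]>>CC(C)(c1ccccc1F)[C:3]1=[CH:8][C:9]1([F:6])[F:4]`

`[F:6][C:9][F:4].COc1ccccc1C(C)(C)[C:3]#[CH:8]>>COc1ccccc1C(C)(C)[C:3]1=[CH:8][C:9]1([F:6])[F:4]`

The two reactions drawn here belong to one class: read from left to right, each is an addition of a singlet carbene to an alkyne (a cyclopropene forms).

Same in the 2-fluorophenyl member and the 2-methoxyphenyl member: the carbene, difluorocarbene, whose carbon C9 carries F4 and F6 and nothing else. Also the same: a terminal alkyne, with C3 triple-bonded to C8 and the alkyne hydrogen on C8. C3 is attached to a quaternary carbon, and that carbon carries two methyl groups and a substituted benzene ring. Two bonds form, C9-C8 and C9-C3, so C9 ends up attached to both alkyne carbons. No bond breaks as drawn. C8-C3, triple in the alkyne, is drawn double in the product. F4 and F6 are on C9 at both ends of the drawing.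

The one change is the group on the benzene ring: a fluorine atom in the 2-fluorophenyl member, a methoxy group in the 2-methoxyphenyl member. In both it sits on the ring carbon ortho to the one attached to the quaternary carbon. That puts it further off, on no atom that gains a bond and next to none. Walking out from C3, three carbons come before the group: the quaternary carbon, the ring carbon attached to it, and the ring carbon bearing the group.

Each product is a cyclopropene, a three-membered ring with one double bond and two fluorine atoms on its saturated carbon. The substituted side chain is on one alkene carbon, and the other alkene carbon holds the hydrogen.

For either member a barrier is the height above the separated molecules; no structure is optimised anew for the other kind of energy: geometries and harmonic frequencies are those of B3LYP-D3(BJ)/def2-SVP; the level and the medium stay the same throughout: B3LYP-D3(BJ)/def2-SVP, in the gas phase; gaps of 1.0 kcal/mol or less are left uncalled; the free energies are for 298.15 K, each molecule taken as an ideal gas at 1 atm; at the saddle point the two molecules move as one: of two molecules' translation and rotation only one molecule's is left, and the free energy counts that loss where the electronic energy does not.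

For the 2-fluorophenyl member the barrier in electronic energy is 5.1 kcal/mol, for the 2-methoxyphenyl member it is 4.0 kcal/mol; between the two lies a gap of 1.1 kcal/mol, the 2-methoxyphenyl member being the lower.

In free energy, the 2-fluorophenyl member has a barrier of 17.0 kcal/mol and the 2-methoxyphenyl member one of 16.0 kcal/mol: the two lie 1.0 kcal/mol apart, too close to call.

With the change of the kind of energy the 2-fluorophenyl member's barrier moves by +11.9 kcal/mol and the 2-methoxyphenyl member's by +12.0 kcal/mol; the 2-methoxyphenyl member's barrier less the 2-fluorophenyl member's makes a gap of -1.1 kcal/mol before the change and of -1.0 kcal/mol after, a move of 0.1 kcal/mol.

Among 79 counted pairs that 36 reactions of the class form, 11.8 kcal/mol is the median size of a barrier's move and 0.2 kcal/mol that of a gap's; eight of ten gaps move by 0.5 kcal/mol or less; 33 of the pairs have a gap that is called in electronic energy: in free energy the order is kept in 30 of these, turned round in none and too close to call in 3; the count takes in this pair too.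

As for a further pair of this class, what the gap is in electronic energy serves as the estimate in free energy, and eight of ten stay within 0.5 kcal/mol of that; a barrier by itself moves by 11.8 kcal/mol in the median, at least twice as far as a gap (0.2 kcal/mol); these numbers are on the change of the kind of energy alone, not on how true the harmonic treatment is.

Worked on this pair: a move of 0.1 kcal/mol, within the allowance of 0.5 kcal/mol; the order of the two is called in electronic energy and too close to call in free energy.

How often such an estimate holds was counted on some computed cases of the class; for further cases it may hold less often.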